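Question: how does the amide nitrogen of `NC#CC(N)=O` travel along the carbon chain to give `NC(N)=C=C=O`, where on the path does the transition state lie, and how high is the barrier?

Start with the drawn structures, with labels `N[C:4]#[C:1][C:3](=O)[NH2:8]>>N[C:4](=[C:1]=[C:3]=O)[NH2:8]`. C4 is one end of a triple bond and carries a free amino group. C1 is the other end of that triple bond and is joined to the carbonyl carbon C3. C3 carries the oxygen and the amide nitrogen N8. In the product N8 sits on C4, beside the amino group that was already there, and C3 keeps only its oxygen and C1. N8-C4 forms. C3-N8 breaks. C1-C4 drops to a double bond and C3-C1 rises to a double bond, so the product has cumulated double bonds running from C4 to the oxygen. The reacting atoms N8, C3, C1 and C4 form a ring of four atoms at the transition state.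

What would one expect from the structures alone? The forecaster reasoned that the amino group on C4 pushes its lone pair into the triple bond, so that C4 should be a receptive site for attack by N8. It therefore expected the new bond to nitrogen to change before the old one, with the ring closed before the amide bond would give way. The forecaster pictured the path as two stages around one transition state, ring closure and then ring opening. The forecaster thought that the four-membered arrangement should be costly even with this help from the substituents, and it guessed the barrier on that reasoning. It assumed a reaction energy close to neutral, so the transition state should sit in the middle of the path.

Now follow the computed path from the reactant end. Two conventions are needed: what follows is electronic energy at B3LYP-D3(BJ)/def2-SVP in the gas phase wherever nothing else is named, with each barrier counted from the minimum at the reactant end of the path, and bond orders are Wiberg bond orders in the IAO basis. The things to look at on the way up are the distance from N8 to C4 and the state of the amide bond: 24% into the stretch of the path in which the bonds change, the electronic energy at B3LYP-D3(BJ)/def2-SVP in the gas phase stands at 50.1 kcal/mol above the minimum at the reactant end of the path; N8-C4 is 2.14 Å long (bond order 0.16), C3-N8 is 1.50 Å long (0.92).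

Where is the top? In the calculation the transition state lies at 42% of the stretch of the path in which the bonds change. The climb to it comes out as a barrier of 60.5 kcal/mol in electronic energy above the minimum at the reactant end of the path at B3LYP-D3(BJ)/def2-SVP in the gas phase. A single-point energy on the same geometries yields a barrier of 58.5 kcal/mol in electronic energy above the minimum at the reactant end of the path at ωB97M-V/def2-TZVP//B3LYP-D3(BJ)/def2-SVP in the gas phase. On the height, the blind forecast of 33.0 kcal/mol for the barrier in electronic energy above the minimum at the reactant end of the path at B3LYP-D3(BJ)/def2-SVP in the gas phase came out 27.5 kcal/mol too low. As for the location of the saddle point, the blind forecast that the transition state would be central does not hold: judged by how far the bond changes have come, the transition state is early.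

Past the top, look again at the same two bonds to nitrogen and at the energy that remains: 75% into the stretch of the path in which the bonds change, the electronic energy at B3LYP-D3(BJ)/def2-SVP in the gas phase stands at 32.6 kcal/mol above the minimum at the reactant end of the path; N8-C4 is 1.46 Å long (bond order 0.98), C3-N8 is 2.03 Å long (0.19).

Do the two bonds change one after the other? For the new bond, N8-C4 reaches half of its change at 45% of the stretch of the path in which the bonds change. For the amide bond, C3-N8 reaches half of its change at 53% of that stretch. Concerning the sequence, the blind forecast that N8-C4 would change before C3-N8 along the path has the numbers leaning in its favour: they put N8-C4 ahead, though not by enough on every measure for a firm call. The forecast that the path would run in two stages does not hold: the path has a single stage.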